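`O=[N+]([O-])c1ccc([C:5]2=[C:2](Cl)[C@H:1]3CC[C@@H:7]2[C:8]3=[O:6])cc1`

The bonds to account for are C1-C8 and C7-C8, in the step `O=[N+]([O-])c1ccc([C:5]2=[C:2](Cl)[C@H:1]3CC[C@@H:7]2[C:8]3=[O:6])cc1>>[O+:6]#[C-:8].O=[N+]([O-])c1ccc([C:5]2=[CH:7]CC[CH:1]=[C:2]2Cl)cc1`. The step drawn here, read from left to right, is a cheletropic loss of carbon monoxide from a cyclic ketone to a diene.

The reactant, `[O:6]=[C:8]1[C@H:7]2CC[C@@H:1]1[C:2](Cl)=[C:5]2c1ccc([N+](=O)[O-])cc1`, is a bridged bicyclic ketone. Its six-membered carbocycle contains C1, C2, C5 and C7 along with two methylene groups, and the carbonyl carbon C8 spans that ring as a one-atom bridge between C1 and C7. On the product side stand two molecules. One is carbon monoxide, `[C-:8]#[O+:6]`, which consists of C8 and O6 alone, with a formal negative charge on C8 and a formal positive charge on O6; the bond C8-O6 is drawn double in the ketone and triple here. The other is the diene `O=[N+]([O-])c1ccc([C:5]2=[CH:7]CC[CH:1]=[C:2]2Cl)cc1`, a six-membered ring with two carbon-carbon double bonds and no bridge. C1-C8 and C7-C8 both break in the same step. C1-C2 rises to a double bond, and C5-C7 rises to a double bond. C2-C5, the one carbon-carbon double bond of the reactant, drops to a single bond and joins the two new double bonds. C2 bears a chlorine atom and C5 bears a para-nitrophenyl group. C1 and C7 each carry one hydrogen, and both are stereocentres in the reactant and trigonal alkene carbons in the diene.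

A single level serves throughout, B3LYP-D3(BJ)/def2-SVP in the gas phase, for geometries and harmonic frequencies too; the class is one in which one molecule becomes two; both reaction energies are differences between the separate, relaxed molecules of the two sides, product side less reactant side; each species counts as an ideal gas at 1 atm, 298.15 K. In electronic energy the reaction energy is 13.2 kcal/mol, in free energy -1.8 kcal/mol: this step's correction comes to -15.0 kcal/mol. By itself the entropy term is -12.1 kcal/mol: each of the two products has translation and rotation of its own, where the one reactant had a single share; zero-point energy and thermal enthalpy make up the other -2.9 kcal/mol of the correction. Leaving the class aside and counting all 8,144 computed steps in which one molecule becomes two, none larger than 24 non-hydrogen atoms, the middle one of the corrections is -15.1 kcal/mol; four in five stay between -17.1 kcal/mol and -13.3 kcal/mol; for a step whose class is not counted, that gives: electronic reaction energy less 15.1 kcal/mol, margin 2.0 kcal/mol. That margin comes from the steps counted, most of which lose a small molecule, and does not hold for every class: many steps that split a molecule take off about 18 kcal/mol. For the 454 steps counted in this class alone the correction has a median of -14.8 kcal/mol and spans -15.3 kcal/mol to -14.1 kcal/mol in four cases of five; the step told here stands inside that range. To estimate the reaction energy in free energy of a further step of this class, take 14.8 kcal/mol off its electronic reaction energy and allow 0.7 kcal/mol (how far that range reaches from its median); the margins told here describe the correction's spread, not the reaction energy's accuracy. On this step the coarser rule gives -1.9 kcal/mol against -1.8 kcal/mol computed: 0.1 kcal/mol apart, inside the coarser rule's margin of 2.0 kcal/mol. With the class known, 13.2 kcal/mol less 14.8 kcal/mol comes to -1.6 kcal/mol, which leaves 0.2 kcal/mol to the computed -1.8 kcal/mol, inside the class's margin of 0.7 kcal/mol; here the coarser rule comes nearer. For steps of this kind the more reliable ωB97M-V/def2-TZVP puts the electronic reaction energy about 5 kcal/mol lower than B3LYP-D3(BJ)/def2-SVP does, which would make it about +8 kcal/mol for this step.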